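Student: What happens, bond by bond, when this nitrile sulfide meets the alkene, and how high is the barrier?

Tutor: Let us take it slowly and start at the reactant end of the path, with the reaction as drawn: `CCc1cccc([C:3]#[N+:6][S-:8])c1.CO[CH:2]=[CH2:5]>>CCc1cccc([C:3]2=[N:6][S:8][C@@H:2](OC)[CH2:5]2)c1`.

On the left stand two separate molecules. One is built on a benzene ring with an ethyl group, and meta to that group the ring carries C3. C3 is joined by a triple bond to N6, and N6 is joined to S8. N6 bears the formal positive charge and S8 the formal negative one. The other molecule is the alkene: C2 and C5 share the double bond, C2 bears the methoxy group, and C5 is the methylene end.

The step drawn here, read from left to right, is a 1,3-dipolar cycloaddition of a nitrile sulfide to an alkene.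

Now read the right-hand side. The product holds a five-membered ring. Its atoms are C3, N6, S8, C2 and C5. Two bonds form: C3-C5 is a new bond, and S8-C2 is a new bond. C5-C2 drops to a single bond. C3-N6 is drawn triple on the left and double on the right. The formal charges on N6 and S8 are gone, C3 still carries the benzene ring, and C2 still carries the methoxy group and is now a stereocentre.

The drawing names the bonds; the distances and energies along the way come from the calculation. For the numbers from here on, the level is B3LYP-D3(BJ)/def2-SVP in the gas phase and the energies are given in electronic energy, unless something else is named; a barrier is counted from the complex of the two partners. For the bonds, by bond order is meant the Wiberg bond order in the IAO basis, by charge the IAO charge.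

The atoms to watch are the pair C3 and C5 and the pair S8 and C2. How do they stand on the climb? At 25% of the stretch of the path in which the bonds change the electronic energy at B3LYP-D3(BJ)/def2-SVP in the gas phase is 12.1 kcal/mol above the complex of the two partners, with C3-C5 at 2.28 Å (bond order 0.25), S8-C2 at 3.02 Å (0.15).

Where does the transition state lie? The transition state comes at 28% of the stretch of the path in which the bonds change. Judged by how far the bond changes have come, the transition state is early.

How high is the barrier? The calculation gives a barrier of 12.2 kcal/mol in electronic energy above the complex of the two partners at B3LYP-D3(BJ)/def2-SVP in the gas phase. Beside it stands a barrier of 15.2 kcal/mol in electronic energy above the complex of the two partners at ωB97M-V/def2-TZVP//B3LYP-D3(BJ)/def2-SVP in the gas phase.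

And how do C3-C5 and S8-C2 stand on the other side of the barrier? At 48% of the stretch of the path in which the bonds change the electronic energy at B3LYP-D3(BJ)/def2-SVP in the gas phase is 5.0 kcal/mol above the complex of the two partners, with C3-C5 at 1.84 Å (bond order 0.70), S8-C2 at 2.82 Å (0.40).

At 48% of that stretch the path is not yet at its end: the energy there lies 38.9 kcal/mol above the minimum at the product end of the path. The step has a reaction energy in electronic energy between the minima at the two ends of the path at B3LYP-D3(BJ)/def2-SVP in the gas phase that comes to -33.9 kcal/mol. B3LYP-D3(BJ)/def2-SVP puts this step's reaction energy too high: on the same geometries ωB97M-V/def2-TZVP gives -44.1 kcal/mol.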